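Faced with `FC(F)[C:6]#[N+:3][S-:1].C[C:2](c1cccnc1)=[CH2:8]>>C[C@:2]1(c2cccnc2)[S:1][N:3]=[C:6](C(F)F)[CH2:8]1`, the forecaster thought at once of a linear dipole closing on a double bond through its two end atoms. As drawn, from left to right, this step is a 1,3-dipolar cycloaddition of a nitrile sulfide to an alkene. Partner A is `FC(F)[C:6]#[N+:3][S-:1]`, which bears S1, N3 and C6, and partner B is `[CH2:8]=[C:2](C)c1cccnc1`, which bears C2 and C8.

Let us read the drawing slowly, atom by atom. In partner A, N3 carries a formal positive charge and S1 a formal negative one, and C6 bears the difluoromethyl group. In partner B, C8 is a terminal methylene, while C2 carries a methyl group and the pyridine ring. The ring drawn on the right has five atoms: S1, N3, C6, C8 and C2. Two new bonds are needed, C6-C8 and S1-C2. The drawing also takes C8-C2 from a double to a single bond and C6-N3 from a triple to a double bond.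

Now the forecaster's reasoning, told slowly. The forecaster reasoned that C6 should reach the open methylene end C8 easily. The difluoromethyl group was thought to make C6 electrophilic. The forecaster expected the large, soft sulfur to bond to C2 from a distance. It argued that the pyridine ring on C2 should delocalise the developing charge, so that S1-C2 could lag. The forecaster concluded that the saddle point should have C6-C8 partly formed and S1-C2 still long.

On the energy, the forecaster reasoned that the dipole should be intrinsically reactive. It also expected a real free-energy price for bringing two molecules together. The forecaster reasoned that a strongly exergonic step should need relatively little geometric progress to reach its transition state. It concluded that the transition state should be early.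

Now we open the calculation and go to the saddle point, which carries a single imaginary frequency of 299i cm-1. At the carbon end we find C6-C8 at 2.19 Å at the transition state. The forecast of 2.20 Å for C6-C8 came out 0.01 Å too long, which counts as a hit. Across the forming ring, at the sulfur end, the structure has S1-C2 at 3.23 Å. The forecast of 2.65 Å for S1-C2 came out 0.58 Å too short. For scale, the path ends with C6-C8 at 1.51 Å at the product end of the path and S1-C2 at 1.91 Å.

How far have the bonds come? The bond orders are of Wiberg's kind, in the IAO basis and the charges are IAO charges, at B3LYP-D3(BJ)/def2-SVP. At the saddle point we read a C6-C8 bond order of 0.28 at the transition state and an S1-C2 bond order of 0.14. The two bonds that give up order stand at a C6-N3 bond order of 2.16 and a C8-C2 bond order of 1.60. C6-C8 has made 28% of its change in bond order, and S1-C2 has made 15% of its change in bond order. The two forming bonds have made 22% of their change in bond order on average. The blind forecast that the transition state would be early holds: this is an early transition state. Along the path the bonds change in one stage, and along the path C6-C8 changes before S1-C2. Charge moves between the partners as well: partner A has taken up 0.07 e of charge at the transition state, and partner B has given up 0.07 e of charge at the transition state.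

That leaves the energy, so let us fix our terms on the board. The level is ωB97M-V/def2-TZVP//B3LYP-D3(BJ)/def2-SVP in the gas phase and the energies are given in free energy (low modes after Grimme, 1 M), unless something else is named; a barrier is counted from the separated molecules. Partner A asks for 8.9 kcal/mol of electronic energy to distort partner A into its transition-state shape at B3LYP-D3(BJ)/def2-SVP in the gas phase. Partner B asks for 3.4 kcal/mol of electronic energy to distort partner B into its transition-state shape at B3LYP-D3(BJ)/def2-SVP in the gas phase. Against those costs stands an electronic interaction energy of -15.0 kcal/mol between the two distorted partners at the transition state at B3LYP-D3(BJ)/def2-SVP in the gas phase. Across the whole step we have a reaction energy of -41.7 kcal/mol in free energy (low modes after Grimme, 1 M) between the separate, relaxed molecules of the two sides at ωB97M-V/def2-TZVP//B3LYP-D3(BJ)/def2-SVP in the gas phase. For the climb itself the calculation gives a barrier in free energy (low modes after Grimme, 1 M) above the separated molecules at ωB97M-V/def2-TZVP//B3LYP-D3(BJ)/def2-SVP in the gas phase that comes to 17.3 kcal/mol. The blind forecast of 21.0 kcal/mol for the barrier in free energy (low modes after Grimme, 1 M) above the separated molecules at ωB97M-V/def2-TZVP//B3LYP-D3(BJ)/def2-SVP in the gas phase came out 3.7 kcal/mol too high.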